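Five atoms make up the ring in which the bonds change at the saddle point of `C/[CH:4]=[S+:9]/[O-:1].CC(C)(C)[C:2]#[CH:6]>>CC(C)(C)[C:2]1=[CH:6][C@H:4](C)[S:9][O:1]1`: C4, S9 and O1 from one molecule, C2 and C6 from the other. As drawn, from left to right, this step is a 1,3-dipolar cycloaddition of a sulfine (a thiocarbonyl oxide) to an alkyne.

The drawing tells me what has to happen. C4 carries a methyl group and a hydrogen and is joined to S9 by a double bond, while S9 bears a formal plus charge and O1 a formal minus charge. C2 carries the tert-butyl group, C6 carries a hydrogen, and those two carbons share a triple bond. In the product, C4-C6 and O1-C2 are the two new bonds, C4-S9 drops to a single bond, and C6-C2 is a double bond in a neutral ring.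

As a synthetic chemist reading this result, I want a barrier, and I want to see how the figure differs from level to level. The saddle point and the minima on both sides were optimised at B3LYP-D3(BJ)/def2-SVP, and each other level is a single point on those structures. How high is the barrier at the geometry's own level? What do the other two levels give? And what is the reaction energy at each?

What follows is electronic energy at B3LYP-D3(BJ)/def2-SVP in the gas phase wherever nothing else is named, with each barrier counted from the separated molecules. The geometry's own level shows an 8.7 kcal/mol barrier in electronic energy above the separated molecules at B3LYP-D3(BJ)/def2-SVP in the gas phase. Next comes a 16.7 kcal/mol barrier in electronic energy above the separated molecules at B3LYP-D3(BJ)/def2-TZVP//B3LYP-D3(BJ)/def2-SVP in the gas phase. The last of the three levels gives a 21.8 kcal/mol barrier in electronic energy above the separated molecules at ωB97X-D/def2-TZVP//B3LYP-D3(BJ)/def2-SVP in the gas phase.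

Now the whole step, from the two starting molecules to the ring, in the same order. The geometry's own level shows a -66.6 kcal/mol reaction energy in electronic energy between the separate, relaxed molecules of the two sides at B3LYP-D3(BJ)/def2-SVP in the gas phase. Next comes a -47.1 kcal/mol reaction energy in electronic energy between the separate, relaxed molecules of the two sides at B3LYP-D3(BJ)/def2-TZVP//B3LYP-D3(BJ)/def2-SVP in the gas phase. The last level gives a -51.6 kcal/mol reaction energy in electronic energy between the separate, relaxed molecules of the two sides at ωB97X-D/def2-TZVP//B3LYP-D3(BJ)/def2-SVP in the gas phase.

How far does each barrier stand from the one at the geometry's own level? In electronic energy in the gas phase, the change from B3LYP-D3(BJ)/def2-SVP to B3LYP-D3(BJ)/def2-TZVP//B3LYP-D3(BJ)/def2-SVP raises the barrier, counted from the separated molecules, by 7.9 kcal/mol. For the last level, in electronic energy in the gas phase, the change from B3LYP-D3(BJ)/def2-SVP to ωB97X-D/def2-TZVP//B3LYP-D3(BJ)/def2-SVP raises the barrier, counted from the separated molecules, by 13.1 kcal/mol.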